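Note to self, start with the drawing: `CO[C:7]1=[CH:1][C@@H:4](CC#N)[C:6]1=O>>CO[C:7](/[CH:1]=[CH:4]/CC#N)=[C:6]=O`. The left side is a four-membered ring with three things hanging on it. A methoxy group sits on C7, which carries a double bond to C1. A cyanomethyl group sits on C4, the saturated ring carbon, with the cyano group one methylene away from C4. C6 is the carbonyl carbon, bonded to both C7 and C4, and C1 bears one hydrogen. On the right the ring is gone, while the methoxy group stays on C7 and the cyanomethyl group stays on C4. Reading across the arrow, C6-C4 breaks, and it is the one bond in the drawing that does. C6-C7 rises to a double bond, C1-C4 rises to a double bond, and C7-C1 drops to a single bond.

The step drawn here, read from left to right, is an electrocyclic ring opening of a cyclobutenone to a vinylketene.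

The forecaster reasoned that the methoxy group on C7 would help bring the barrier down. The cyanomethyl group on C4 was expected to exert no electronic push or pull of note. The forecaster thought that the carbonyl would take part in the opening and make it easier. The forecaster reasoned that the gain from opening the ring and the cost of the ketene would roughly balance, and it concluded that the transition state should be central. The forecaster pictured one concerted twist and stretch, so the path should run in one stage.

Now the path itself, and the conventions for it: what follows is electronic energy at B3LYP-D3(BJ)/def2-SVP in the gas phase wherever nothing else is named, with each barrier counted from the minimum at the reactant end of the path. By bond order is meant the Wiberg bond order in the IAO basis. The bond to watch is C6-C4: at 1% of the stretch of the path in which the bonds change the electronic energy at B3LYP-D3(BJ)/def2-SVP in the gas phase is 11.0 kcal/mol above the minimum at the reactant end of the path, with C6-C4 at 1.65 Å (bond order 0.86). Next stop, the saddle point. Where does the transition state lie? The transition state comes at 59% of the stretch of the path in which the bonds change. Staying with C6-C4: at 59% of the stretch of the path in which the bonds change the electronic energy at B3LYP-D3(BJ)/def2-SVP in the gas phase is 29.5 kcal/mol above the minimum at the reactant end of the path, with C6-C4 at 2.19 Å (bond order 0.39). At 59% of that stretch the path is not yet at its end: the energy there lies 18.8 kcal/mol above the minimum at the product end of the path. The step carries a 10.7 kcal/mol reaction energy in electronic energy between the minima at the two ends of the path at B3LYP-D3(BJ)/def2-SVP in the gas phase. At this level the step comes out more uphill than the rough balance of gain and cost that the forecaster expected.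

How high is the barrier for the whole step? The calculation gives a 29.5 kcal/mol barrier in electronic energy above the minimum at the reactant end of the path at B3LYP-D3(BJ)/def2-SVP in the gas phase. Beside it stands a 33.0 kcal/mol barrier in electronic energy above the minimum at the reactant end of the path at ωB97M-V/def2-TZVP//B3LYP-D3(BJ)/def2-SVP in the gas phase. The blind forecast of 27.0 kcal/mol for the barrier in electronic energy above the minimum at the reactant end of the path at B3LYP-D3(BJ)/def2-SVP in the gas phase came out 2.5 kcal/mol too low. As for the position of the saddle point, the blind forecast that the transition state would be central does not hold: judged by how far the bond changes have come, the transition state is late. The forecast that the path would run in one stage holds: the path has a single stage.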